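What could the forecaster see, and what not? It had the drawn structures and the bonds that change, and it had no number from the calculation: no energy, no length, no bond order. The reaction as drawn is `Fc1cccc([NH2+:4][BH3-:3])c1.COC[N:9]=[CH2:1]>>Fc1cccc([NH:4][BH2:3])c1.COC[NH:9][CH3:1]`. The step drawn here, read from left to right, is a transfer of two hydrogens from an amine borane to an imine. Partner A is `[BH3-:3][NH2+:4]c1cccc(F)c1`, which bears B3, H3, N4 and H4, and partner B is `[CH2:1]=[N:9]COC`, which bears C1 and N9.

Read the drawing atom by atom. N4 carries the fluorinated aryl ring, B3 and H4, along with one further hydrogen. B3 carries H3 and two further hydrogens. In partner B, C1 is a methylene end joined by a double bond to N9, and N9 bears the methoxymethyl group. H3 must pass from B3 to C1, and H4 must pass from N4 to N9. So H3-C1 and H4-N9 form, while B3-H3 and H4-N4 break, and C1-N9 drops to a single bond.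

What can be judged from the drawing alone? The forecaster reasoned that the fluorinated ring would make H4 more acidic and would make the hydrogen on B3 a little less hydridic. It reasoned that the hydride transfer would be the more demanding part and would control the barrier. The forecaster argued that the oxygen of the methoxymethyl group would make C1 more electrophilic. It concluded that both partners should be polarized in the right sense, and it drew its figure for the barrier from that reading. The forecaster pictured the transition state near the midpoint of the hydride transfer. The bond from boron to hydrogen should be stretched there, and the new bond from carbon to hydrogen should still be well beyond its final value. It concluded that the transition state would be central.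

Now each of these has to be tested, and any height needs its terms: what follows is electronic energy at M06-2X/def2-TZVP on geometries from B3LYP-D3(BJ)/def2-SVP in the gas phase, with each barrier counted from the complex of the two partners, wherever nothing else is named. Does the path pass through any intermediate stage on its way? Along the path the bonds change in one stage. How high, then, is the climb? The calculation gives a barrier of 17.2 kcal/mol in electronic energy above the complex of the two partners at M06-2X/def2-TZVP//B3LYP-D3(BJ)/def2-SVP in the gas phase. The blind forecast of 18.0 kcal/mol for the barrier in electronic energy above the complex of the two partners at M06-2X/def2-TZVP//B3LYP-D3(BJ)/def2-SVP in the gas phase came out 0.8 kcal/mol too high, which counts as a hit.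

What does that saddle point demand of each molecule? The electronic distortion energy of partner A at B3LYP-D3(BJ)/def2-SVP in the gas phase, 23.8 kcal/mol, is larger than that of partner B, 7.7 kcal/mol. Against this cost stands an electronic interaction energy of -31.2 kcal/mol between the two distorted partners at the transition state at B3LYP-D3(BJ)/def2-SVP in the gas phase. And what is the balance of the whole step? Between its two ends lies a reaction energy of -34.2 kcal/mol in electronic energy between the minima at the two ends of the path at M06-2X/def2-TZVP//B3LYP-D3(BJ)/def2-SVP in the gas phase.

The geometry comes next, one bond at a time. How far has H3 moved from B3? The path opens with B3-H3 at 1.22 Å at the reactant end of the path, and the optimised saddle point has B3-H3 at 1.34 Å at the transition state. The forecast of 1.38 Å for B3-H3 came out 0.04 Å too long, which counts as a hit.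

And how close has H3 come to C1? The computed path ends with H3-C1 at 1.11 Å at the product end of the path and passes through H3-C1 at 1.58 Å at the transition state. The forecast of 1.50 Å for H3-C1 came out 0.08 Å too short, which counts as a hit.

The other hydrogen needs the same check. At the saddle point the calculation places H4-N4 at 1.22 Å and H4-N9 at 1.35 Å.

Where, then, does the saddle point lie along the path? That question needs one common measure of bond change: the bond orders are of Wiberg's kind, in the IAO basis and the charges are IAO charges, at B3LYP-D3(BJ)/def2-SVP. What of C1-N9 and B3-N4? The saddle point has a C1-N9 bond order of 1.52 at the transition state and a B3-N4 bond order of 0.89. For the hydrogen moving from boron to carbon, B3-H3 has made 35% of its change in bond order, and H3-C1 has made 31% of its change in bond order. For the hydrogen moving between the two nitrogens, H4-N4 has made 39% of its change in bond order, and H4-N9 has made 37% of its change in bond order. Over the whole set, the four forming and breaking bonds have made 35% of their change in bond order on average, with a synchronicity of 0.96 at the transition state. The blind forecast that the transition state would be central does not hold: the transition state is early.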